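The question: for the step `CC[C@:2]1(C)[CH-:5][N:1]1C(C)=[NH2+]>>CC/[C:2](C)=[CH:5]/[N:1]=C(\C)N`, how high is the barrier, how long is the breaking bond at the transition state, and where on the path does that transition state lie?

The forecaster could see the two structures, the bonds that change, the level and the medium; it could see no number of the calculation. The reactant is drawn with a three-membered ring. That ring is built from C2, C5 and N1. C2 bears a methyl and an ethyl group, C5 bears a formal negative charge, and the side chain on N1 ends in a positively charged nitrogen. The product is drawn as an open chain with no formal charges. In it, C2-N1 is lost and C2-C5 rises to a double bond, while the bond from N1 to the side-chain carbon becomes double and that carbon's bond to the terminal nitrogen drops to a single bond.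

From these structures, the forecaster reasoned that the pair of electrons at C5 would push into the new double bond. It argued that the pair from the broken bond would stay on N1 and pass into the side chain. The forecaster thought that this would remove the positive charge from the side chain and that N1 would be an excellent leaving group. Opening the ring, cancelling the separated charges and building a conjugated neutral chain should all drive the step in the same direction. The forecaster concluded that so large a drive would bring the transition state early. It expected the electronic reorganization to take over once C2-N1 had stretched past its length in the ring. It guessed a length for that bond on these lines, and it guessed a figure for the barrier from the same drive.

Geometry comes first: the optimised structures have C2-N1 measuring 1.46 Å at the reactant end of the path and C2-N1 measuring 1.76 Å at the transition state. The forecast of 1.78 Å for C2-N1 was 0.02 Å too long, which counts as a hit. The saddle structure carries a single imaginary frequency of 478i cm-1, and the path runs in one stage.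

Next come the energies: what follows is electronic energy at M06-2X/def2-TZVP on geometries from B3LYP-D3(BJ)/def2-SVP in the gas phase wherever nothing else is named, with each barrier counted from the minimum at the reactant end of the path. The energy balance of the step is a reaction energy of -63.9 kcal/mol in electronic energy between the minima at the two ends of the path at M06-2X/def2-TZVP//B3LYP-D3(BJ)/def2-SVP in the gas phase. Passage along the path requires a barrier in electronic energy above the minimum at the reactant end of the path at M06-2X/def2-TZVP//B3LYP-D3(BJ)/def2-SVP in the gas phase that comes to 13.9 kcal/mol. The blind forecast of 6.0 kcal/mol for the barrier in electronic energy above the minimum at the reactant end of the path at M06-2X/def2-TZVP//B3LYP-D3(BJ)/def2-SVP in the gas phase was 7.9 kcal/mol too low.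

The electronic description of the saddle structure remains to be settled, and here charges are IAO charges and bond orders are Wiberg bond orders in the IAO basis, at B3LYP-D3(BJ)/def2-SVP. Two of the changing bonds appear with a bond order of 0.53 for C2-N1 at the transition state and a bond order of 1.23 for C2-C5. Of the charges, the calculation assigns C2 with a charge of 0.12 e at the reactant end of the path and C2 with a charge of 0.20 e at the transition state. Beside them stand N1 with a charge of -0.04 e at the reactant end of the path and N1 with a charge of -0.18 e at the transition state. On the progress of the breaking bond, C2-N1 has made 42% of its change in bond order. The blind forecast that the transition state would be early does not hold: this is a central transition state.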